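`CC(=O)[C:5](/[CH:7]=[N:9]/C)=[C:4](\C)[CH3:3]`

Groups at the reacting atoms, read off the drawing. The imine nitrogen N9 carries a methyl group, trans to C5 across the imine double bond. C5 carries an acetyl group, right beside the imine carbon C7. C3 is the methyl carbon that holds H3, and C4 carries a second methyl group, trans to C7 across the double bond at C4.

The step as drawn: `CC(=O)[C:5](/[CH:7]=[N:9]/C)=[C:4](\C)[CH3:3]>>CC(=O)/[C:5](=[CH:7]/[NH:9]C)[C:4](C)=[CH2:3]`.

As drawn, from left to right, this step is a [1,5] sigmatropic shift of hydrogen from a methyl group, cis to the imine carbon and facing the lone pair of nitrogen, to the nitrogen of a 1-azadiene, giving a dienamine.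

Left side: `C/N=C/C(C(C)=O)=C(C)C`, the azadiene, one molecule. Right side: `C=C(C)/C(=C\NC)C(C)=O`, the dienamine, also one molecule, an isomer of the left side.

H3-N9 forms and H3-C3 breaks. C3-C4 rises to a double bond, and C5-C7 rises to a double bond. C4-C5 drops to a single bond, and C7-N9 drops to a single bond.

On the product side N9 is a secondary amine nitrogen with the former H3 on it, and C3 is a methylene end. The diene of the product runs through C3, C4, C5 and C7, with N9 attached at the C7 end. Across C5-C7 as drawn, N9 is trans to the acetyl group and cis to C4.

Everything here is at B3LYP-D3(BJ)/def2-SVP in the gas phase, the geometries and harmonic frequencies too; each reaction energy is the difference between the reactant and the product, each at its lowest located minimum: what the product side has, less what the reactant side has; the class is one in which one molecule becomes another; each species counts as an ideal gas at 1 atm, 298.15 K. The correction of this step is +1.1 kcal/mol: its reaction energy is -4.0 kcal/mol in electronic energy and -2.9 kcal/mol in free energy. +0.2 kcal/mol is the entropy term by itself: with the count of molecules unchanged, translation carries over and rotation nearly so; the rest of the correction, +0.9 kcal/mol, is zero-point energy and thermal enthalpy. Leaving the class aside and counting all 14,077 computed steps in which one molecule becomes another, none larger than 26 non-hydrogen atoms, the middle one of the corrections is 0.0 kcal/mol; four in five stay between -1.7 kcal/mol and +2.8 kcal/mol; for any such step of a class not counted here the electronic reaction energy stands as the estimate; margin 2.8 kcal/mol. Within the class, over 71 counted steps, the correction has its median at +1.2 kcal/mol; +0.7 kcal/mol to +2.0 kcal/mol holds four of five; the step told here stands inside that range. On a further step of the class the estimate of the reaction energy in free energy is its electronic reaction energy plus 1.2 kcal/mol, give or take 0.8 kcal/mol, as far as that range reaches from the median; the margins told here describe the correction's spread, not the reaction energy's accuracy. Worked on this step, the rule by the count of molecules keeps -4.0 kcal/mol; computed: -2.9 kcal/mol; 1.1 kcal/mol apart, inside the count's margin of 2.8 kcal/mol. By the class's median, -4.0 kcal/mol plus 1.2 kcal/mol, the estimate for this step is -2.8 kcal/mol: a gap of 0.1 kcal/mol to the computed -2.9 kcal/mol, inside the class's margin of 0.8 kcal/mol; here the class's rule comes nearer.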